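In `C[C:4](=[CH2:1])[N-:2][N+:3]#[C:7]c1cccc(F)c1>>C[C:4]1=[N:2][N:3]=[C:7](c2cccc(F)c2)[CH2:1]1` the bond C7-C1 has to be made, and no bond has to be broken. The reactant is an open chain of five atoms whose two ends are C1 and C7. The terminal methylene carbon C1 is double-bonded to C4, C4 is singly bonded to N2, N2 is singly bonded to N3, and N3 is triple-bonded to C7. Formal charges sit on the two nitrogen atoms, negative on N2 and positive on N3. C4 carries a methyl group, and C7 carries a phenyl ring with a fluorine atom at a meta position. As the chain ends join, C4-C1 drops to a single bond, N2-C4 rises to a double bond, and C7-N3 goes from a triple bond to a double bond. The product is a neutral molecule with a five-membered ring that holds two nitrogen atoms side by side. In that ring C1 keeps its two hydrogen atoms as the saturated link between C4 and C7, and both formal charges are gone.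
We have computed 32 reactions of this reaction's class ourselves and counted them into a card (a summary in numbers, counted over reactions of one class); as drawn, each of them is a 1,5-electrocyclisation of an N-vinyl nitrile imine; without exception they start from a nitrile imine with a prop-1-en-2-yl group on the end nitrogen and a carbon group on the nitrile carbon or an N-vinyl nitrile imine with a group on the nitrile carbon and none on the vinyl group. The level is ωB97M-V/def2-TZVP//B3LYP-D3(BJ)/def2-SVP in the gas phase, the energies are electronic, and a barrier counts from the minimum at the reactant end of the path. From 13.0 kcal/mol to 14.7 kcal/mol run the middle eight tenths of the card's barriers; the median of all is 13.7 kcal/mol. Estimating each member by the median of all the others gives a mean absolute error of 0.6 kcal/mol, and 97% of the members come out within two kcal/mol. Left out in its turn, this reaction is given 13.8 kcal/mol. This reaction's barrier from the calculation itself is 13.5 kcal/mol. The range of eight in ten of the card's barriers has this one inside it. Estimate and calculation lie 0.3 kcal/mol apart, the estimate too high; on the mean the card errs by 0.6 kcal/mol, so this miss is the smaller. At the saddle point, the card has C7-C1 between 2.40 Å and 2.42 Å in eight of ten reactions and estimates 2.41 Å; calculated: 2.41 Å.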